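The step `O=[C:2](O)[O:6]/[N:9]=N/O>>O=[C:2](O)/[N+:9](=N\O)[O-:6]` has one bond to make, C2-N9, and one to break, C2-O6. In this step, as in every member of its class, a carbon-nitrogen bond forms and a carbon-oxygen bond breaks; the members are steps that start from one molecule, all from two public data sets and recomputed here. Of a structure only the changing bonds, and which of them have an atom in common, decide on membership; 10 non-hydrogen atoms is the largest member's size.

What is the reactant? It is a neutral open chain. C2 carries a carbonyl oxygen and a hydroxyl group, and its third neighbour is O6. O6 links C2 to N9, and N9 is joined by a double bond to a second nitrogen, which bears a hydroxyl group at the end of the chain.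

Where do the reacting atoms stand? They stand in a row: C2 is bonded to O6, and O6 is bonded to N9, so the shift runs between neighbouring positions on one chain. The unit that moves is C2 with its carbonyl oxygen and its hydroxyl group.

What is new in the product? The new bond places that unit directly on N9, which now bears a formal positive charge. O6 is now bonded to N9 alone and bears a formal negative charge.

Counted from the minimum at the reactant end of the path: electronic energies, gas phase, geometries from B3LYP-D3(BJ)/def2-SVP throughout. From B3LYP-D3(BJ)/def2-SVP to ωB97M-V/def2-TZVP this step's barrier goes from 50.4 kcal/mol to 52.7 kcal/mol: by +2.3 kcal/mol. In its class, 120 steps computed alike, the same change comes to -0.6 kcal/mol in the median and to between -2.1 kcal/mol and +3.6 kcal/mol in eight of ten: this step lies inside that span. A median move of -0.6 kcal/mol is less than the scatter around it: the allowance counts for more than the median; what carries over to a next step computed alike is the barrier at B3LYP-D3(BJ)/def2-SVP plus the class's median, with an allowance of 4.2 kcal/mol, as an estimate of the barrier at ωB97M-V/def2-TZVP: eight of ten or more of the counted steps lay inside. Left as it stands, this step's 50.4 kcal/mol at B3LYP-D3(BJ)/def2-SVP lies 2.3 kcal/mol from its barrier at ωB97M-V/def2-TZVP; the class's median added gives a sum of 49.8 kcal/mol, 2.9 kcal/mol away: within the allowance; on this step the median added makes the miss larger, not smaller. This step is one of the 120 steps counted.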